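`C/[N+:6]([CH2-:9])=[CH:8]\C#N.CC(C)(C)[CH:2]=[CH2:3]`

Notes on this pair. The ylide is the same in both, `[CH2-:9]/[N+:6](C)=[CH:8]/C#N`: a cyano group on C8, a bare methylene end at C9, and a methyl on N6 between them. The alkene partner has a terminal C3 and a substituted C2, and the one thing that changes is the group on C2: tert-butyl in `[CH2:3]=[CH:2]C(C)(C)C`, acetamido in `[CH2:3]=[CH:2]NC(C)=O`. C8-C3 and C9-C2 both form, and the group sits directly on C2, an atom that gains a bond. The product, `CN1C[C@@H](C(C)(C)C)C[C@H]1C#N` for tert-butyl and `CC(=O)N[C@@H]1C[C@H](C#N)N(C)C1` for acetamido, is a five-membered ring. Both members are endo at the transition state.

The forecaster reasoned that the nitrogen of the acetamido group would push density into the alkene and toward C3. The forecaster expected a well matched pairing at C8-C3 with the cyano group drawing density from C8. The forecaster thought the tert-butyl alkene would have no such activation. It expected the tert-butyl group to press against the ylide framework during formation of C9-C2. The forecaster concluded that the acetamido member would have the lower barrier, and it guessed a size for the gap.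

Energies are given in electronic energy at ωB97M-V/def2-TZVP//B3LYP-D3(BJ)/def2-SVP in the gas phase, unless something else is named, and a barrier is counted from the separated molecules. On the ordering of the two barriers, the blind forecast that the acetamido member would have the lower barrier holds: the barrier in electronic energy above the separated molecules at ωB97M-V/def2-TZVP//B3LYP-D3(BJ)/def2-SVP in the gas phase for the tert-butyl member, 5.6 kcal/mol, is higher than that for the acetamido member, 2.5 kcal/mol. From one member to the other, the barrier in electronic energy above the separated molecules at ωB97M-V/def2-TZVP//B3LYP-D3(BJ)/def2-SVP in the gas phase of the acetamido member lies 3.1 kcal/mol below that of the tert-butyl member. The blind forecast of 5.0 kcal/mol for the gap by which the acetamido member would lie below the other, both barriers taken in electronic energy above the separated molecules at ωB97M-V/def2-TZVP//B3LYP-D3(BJ)/def2-SVP in the gas phase, came out 1.9 kcal/mol too large, which counts as a hit.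

Now each transition state, one bond at a time. The bond orders are of Wiberg's kind, in the IAO basis and the charges are IAO charges, at B3LYP-D3(BJ)/def2-SVP. The group stands on C2. The bond to ask about then is C9-C2, with C8-C3 beside it. C9-C2 and C8-C3 are about equally far along at the transition state of the tert-butyl member, and at the transition state of the acetamido member, C9-C2 and C8-C3 are about equally far along. The transition state is early in both members. The two members are about the same in the share of its change in bond order that C8-C3 has made, the share of its change in bond order that C9-C2 has made and the charge on C8, all at the transition state.

Charges next, atom by atom, starting with the carbon that carries the group. On that carbon, the charge on C2 at the transition state of the acetamido member, -0.07 e, is more positive than that at the transition state of the tert-butyl member, -0.16 e. Across the alkene, the charge on C3 at the transition state of the acetamido member, -0.33 e, is more negative than that at the transition state of the tert-butyl member, -0.30 e. On the methylene end of the ylide, the charge on C9 at the transition state of the acetamido member, -0.21 e, is more positive than that at the transition state of the tert-butyl member, -0.24 e.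

At the end of the step stands the ring, and the reaction energy in electronic energy between the separate, relaxed molecules of the two sides at ωB97M-V/def2-TZVP//B3LYP-D3(BJ)/def2-SVP in the gas phase for the acetamido member, -63.2 kcal/mol, is higher than that for the tert-butyl member, -65.5 kcal/mol. Last comes the same pair of barriers from the geometry calculation: the barrier in electronic energy above the separated molecules at B3LYP-D3(BJ)/def2-SVP in the gas phase for the acetamido member, -0.2 kcal/mol, is lower than that for the tert-butyl member, 2.3 kcal/mol.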